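A: The forecaster thought at once of a ring being torn open. The reactant is `[NH2:9][c:4]1[cH:5][nH:8][c:2](O)[n:7]1`, a five-membered ring with a hydroxyl group on C2 and an amino group on C4. The product is `[NH-][C+](O)N=C=CN`, an open chain.

B: Which bonds have to change for that?

A: Three, as drawn. C5-N8 breaks, and that opens the ring. N9-C4 breaks, and N9-C5 forms, so the amino group moves from one carbon to its neighbour. The chain is drawn with a formal positive charge on C2 and a formal negative charge on N8.

B: What did the forecaster make of the charges?

A: The forecaster mistook them for a real separation of charge, though they are only a resonance form of a neutral C2-N8 double bond, and reasoned that a chain with separated charges would find nothing in vacuum to steady it. On that premise, it thought the hydroxyl group on C2 could offset the positive charge only in part. The forecaster concluded that the product should lie high above the reactant. A saddle point close to the product in character was therefore expected, that is, a late one.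

B: And the geometry at that point?

A: The forecaster pictured the amino nitrogen as a bridge between C4 and C5. The old bond from that nitrogen to C4 was expected to be stretched beyond a normal single bond, yet still holding. The ring bond to N8 should, in the forecaster's view, be considerably elongated, since it would be giving up its place in the ring at a late saddle point.

B: How did that become a barrier?

A: The forecaster argued that the ring's special stabilisation would have to be surrendered. It reasoned that two bonds would go for one gained, and that the supposed charge separation would add to the cost. A very high barrier was expected.

B: Then the calculation. What does the saddle point look like?

A: The reacting atoms form a ring of six atoms there, and the calculation gives lengths of 1.87 Å for N9-C5 and 1.44 Å for N9-C4 and 2.57 Å for C5-N8 at the transition state. For reference, the starting geometry has N9-C4 at 1.39 Å at the reactant end of the path and C5-N8 at 1.41 Å.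

B: Do the bond orders tell how the three bonds are spread?

A: A word on definitions: bond orders are Wiberg bond orders in the IAO basis and charges are IAO charges, at B3LYP-D3(BJ)/def2-SVP. By that count, C5-N8 has covered 87% of the way to its product bond order at the transition state. For the new bond of the amino group, N9-C5 has covered 46% of the way to its product bond order. For its old bond, N9-C4 has covered 17% of the way to its product bond order.

B: And averaged?

A: The calculation finds that on average the three forming and breaking bonds stand at 50% of their change in bond order.

B: What moves in the imaginary mode?

A: The saddle point has a single imaginary frequency of 377i cm-1. Within that motion, C5-N8 makes up 54% of the stretching of the three forming and breaking bonds in the imaginary mode, and N9-C4 makes up 0% of the stretching of the three forming and breaking bonds in the imaginary mode.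

B: Does charge gather on N8 as the ring opens?

A: The calculation puts -0.26 e on N8 at the reactant end of the path and -0.54 e on N8 at the transition state.

B: Now the energies. What is the convention?

A: Throughout, the level is ωB97M-V/def2-TZVP//B3LYP-D3(BJ)/def2-SVP in the gas phase and the energies are given in electronic energy, unless something else is named; a barrier is counted from the minimum at the reactant end of the path. The calculation gives a reaction energy of 45.8 kcal/mol in electronic energy between the minima at the two ends of the path at ωB97M-V/def2-TZVP//B3LYP-D3(BJ)/def2-SVP in the gas phase.

B: And the climb, across the functionals?

A: According to the calculation, the same saddle point gives a barrier in electronic energy above the minimum at the reactant end of the path in the gas phase of 86.9 kcal/mol at B3LYP-D3(BJ)/def2-SVP, 87.6 kcal/mol at M06-2X/def2-TZVP and 85.3 kcal/mol at ωB97M-V/def2-TZVP.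

B: Then the verdicts, one guess at a time. The barrier?

A: On the height, the blind forecast of 95.0 kcal/mol for the barrier in electronic energy above the minimum at the reactant end of the path at ωB97M-V/def2-TZVP//B3LYP-D3(BJ)/def2-SVP in the gas phase came out 9.7 kcal/mol too high.

B: The place of the saddle point on the path?

A: On that, the blind forecast that the transition state would be late does not hold: the saddle point is central.

B: The old bond of the amino group?

A: For that length, the blind forecast of 1.80 Å for N9-C4 at the transition state came out 0.36 Å too long.

B: And the ring bond?

A: For the ring bond, the forecast of 2.05 Å for C5-N8 came out 0.52 Å too short.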